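Beside the moving ring sit a pyrazole and, attached to that pyrazole, a pyrimidine carrying an isopropylamino group. `[c:5]1(c(-c2ccnc(n2)NC(C)C)c[nH]n1)[C@H:2]1[CH2:6][CH2:4][CH2:7][CH2:3][O:1]1` The pyrazole carbon C5 is bonded directly to C2, a stereocentre of the saturated ring. The neighbours of C5 within the pyrazole are a ring nitrogen and the carbon that holds the pyrimidine, so the pyrimidine lies just beyond C5 as seen from C2. The step is a tetrahydropyran ring leaving its chair. The ring runs C2-C6-C4-C7-C3-O1 and closes through the bond from O1 back to C2. C6, C4, C7 and C3 are methylene groups with hydrogens alone, which leaves the pyrazole on C2 as the only substituent on the ring. A neural network potential named OrbMol v2 supplied geometries and energies. The drawing leaves three questions open: how does C5 stand on C2 at the outset, what shape does the ring reach, and how deep is its pucker at each point? C5 on C2 is equatorial in the starting chair. A chair lies at the start and a twist-boat at the end. In the chair the total pucker of the ring is 0.56 Å, at the transition state 0.58 Å, in the twist-boat 0.77 Å. The potential stands in for ωB97M-V/def2-TZVPD. What remains is the energy of the motion: how far above the start do the saddle point and the final form lie? Numbers mean gas-phase electronic energy, measured from the first minimum. On its way the ring passes through a saddle point 9.4 kcal/mol above the start. A single initial conformer stands behind the barrier. Counted from the start, the final form is 4.3 kcal/mol higher. The twist-boat then faces a return barrier of 5.1 kcal/mol. The step stops short of the opposite chair, which was not computed.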